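`CC[C:2]1=[CH:1][CH2:6][N:9]=[N:8][C@H:7]1c1ccccc1>>CC/[C:2]([CH:1]=[CH2:6])=[CH:7]\c1ccccc1.[N:9]#[N:8]`

`Cl[C:2]1=[CH:1][CH2:6][N:9]=[N:8][C@@H:7]1c1ccccc1>>Cl/[C:2]([CH:1]=[CH2:6])=[CH:7]\c1ccccc1.[N:9]#[N:8]`

The two reactions drawn here belong to one class: read from left to right, each is a retro-Diels-Alder loss of dinitrogen from a 3,6-dihydropyridazine to a diene.

Same in both, the ethyl member and the chloro member: a six-membered ring running C1, C2, C7, N8, N9, C6 and back to C1. C1 and C2 share the ring's carbon-carbon double bond, and N8 and N9 share the nitrogen-nitrogen double bond. C6 is a methylene carbon, C1 carries one hydrogen, and C7 carries one hydrogen and a phenyl group. Two bonds break in both reactions: C6-N9 and C7-N8. No new bond forms between atoms that were apart; everything else happens among atoms already joined. As drawn, C6-C1 rises to a double bond, C2-C7 rises to a double bond, C1-C2 drops to a single bond, and N8-N9 rises to a triple bond. Now the one change, worth keeping straight: C2 carries an ethyl group in the ethyl member and a chlorine atom in the chloro member. C2 holds neither breaking bond; it stands next to C7, one end of the breaking C7-N8. Products: an open-chain diene running C6, C1, C2, C7, with the phenyl group on C7 and the varied group on C2, plus one molecule of dinitrogen made of N8 and N9.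

Every barrier below is computed at B3LYP-D3(BJ)/def2-SVP in the gas phase; no structure is optimised anew for the other kind of energy: geometries and harmonic frequencies are those of B3LYP-D3(BJ)/def2-SVP; the zero of both barriers is the reactant at its lowest located minimum; gaps of 1.0 kcal/mol or less are left uncalled; the free energies are for 298.15 K, each molecule taken as an ideal gas at 1 atm.

In electronic energy one finds a barrier of 9.2 kcal/mol for the ethyl member and of 7.5 kcal/mol for the chloro member: the two lie 1.7 kcal/mol apart, and the chloro member has the lower barrier.

For the ethyl member the barrier in free energy is 7.0 kcal/mol, for the chloro member it is 5.7 kcal/mol; the chloro member's is the lower by 1.3 kcal/mol.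

The barriers move by -2.2 kcal/mol for the ethyl member and by -1.8 kcal/mol for the chloro member between electronic energy and free energy; the gap between the two, counted as the chloro member's barrier less the ethyl member's, changes from -1.7 kcal/mol to -1.3 kcal/mol, by 0.4 kcal/mol.

For the 315 pairs counted in this class, which 253 reactions make up, the same change of the kind of energy moves a barrier by 1.8 kcal/mol in the median and a pair's gap by 0.4 kcal/mol, sizes without sign; eight of ten gaps move by 0.7 kcal/mol or less; among the 144 pairs with a called gap in electronic energy the order is the same in free energy for 120, the other way round for none and too close to call for 24; this pair is among those counted.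

For a further pair of this class, carry the gap over from electronic energy to free energy unchanged and allow 0.7 kcal/mol, which covers eight cases of ten; against a gap's 0.4 kcal/mol, a barrier's own median move is 1.8 kcal/mol: twice as much or more; these numbers are on the change of the kind of energy alone, not on how true the harmonic treatment is.

With 0.4 kcal/mol, the move of this pair's gap lies within the allowance of 0.7 kcal/mol; the chloro member has the lower barrier in electronic energy and in free energy alike: the order holds.

How often such an estimate holds was counted on some computed cases of the class; for further cases it may hold less often.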